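Notes to self on this step: `CCOC(=O)C[CH2:1][C@H:5](C)[O:4][C:8](SC)=[S:6]>>CCOC(=O)C/[CH:1]=[CH:5]\C.CS[C:8](=[O:4])[SH:6]`.

On seeing the structures the forecaster thought of a cyclic transfer through six atoms: S6 should pull H1 off C1 while C5-O4 should cleave. The step drawn here, read from left to right, is a Chugaev elimination.

What the drawing gives, for the record. C5 bears a methyl group and O4, and O4 is tied to C8. C8 carries S6 as a thiocarbonyl sulfur and also a methylthio group. C1 is the neighbouring methylene, and one further methylene links it to the ester group. H1-S6 forms, H1-C1 breaks and C5-O4 breaks. On the product side C1-C5 rises to a double bond, O4-C8 rises to a double bond and C8-S6 drops to a single bond. The two products are the alkene `C/[CH:5]=[CH:1]\CC(=O)OCC` and `CS[C:8](=[O:4])[SH:6]`. The reacting atoms form a ring of six: H1, C1, C5, O4, C8 and S6.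

Back to the forecaster. The forecaster reasoned that the thiocarbonyl sulfur would be a soft and effective acceptor for the hydrogen. It reasoned that the oxygen would be reluctant to leave before the hydrogen shift. The forecaster expected C5-O4 to be clearly stretched at the transition state but still far from broken. H1-S6 should stay somewhat longer than the finished sulfur-hydrogen bond. Both partial bonds should sit near the midpoint of their change, so the forecaster judged the transition state central. The forecaster judged that a secondary substrate of this kind would need heating, and it guessed its barrier from that.

Now the calculation. Convention for everything that comes: unless the sentence names something else, read every energy as enthalpy at B3LYP-D3(BJ)/def2-TZVP on geometries from B3LYP-D3(BJ)/def2-SVP in the gas phase and every barrier as measured from the reactant at its lowest located minimum. Start with the two ends of the step: the calculation has a reaction energy of 9.3 kcal/mol in enthalpy between the separate, relaxed molecules of the two sides at B3LYP-D3(BJ)/def2-TZVP//B3LYP-D3(BJ)/def2-SVP in the gas phase. For the climb itself the computed profile holds a 30.0 kcal/mol barrier in enthalpy above the reactant at its lowest located minimum at B3LYP-D3(BJ)/def2-TZVP//B3LYP-D3(BJ)/def2-SVP in the gas phase. The blind forecast of 34.0 kcal/mol for the barrier in enthalpy above the reactant at its lowest located minimum at B3LYP-D3(BJ)/def2-TZVP//B3LYP-D3(BJ)/def2-SVP in the gas phase proved 4.0 kcal/mol too high.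

Geometry next, bond by bond. The carbon end of the transfer has H1-C1 measuring 1.10 Å at the reactant end of the path and H1-C1 measuring 1.22 Å at the transition state. The sulfur end has H1-S6 measuring 1.36 Å at the product end of the path and H1-S6 measuring 1.85 Å at the transition state. The forecast of 1.65 Å for H1-S6 proved 0.20 Å too short. Then the carbon-oxygen bond, with C5-O4 measuring 1.47 Å at the reactant end of the path and C5-O4 measuring 2.17 Å at the transition state. The forecast of 1.95 Å for C5-O4 proved 0.22 Å too short.

One definition for the rest of these notes: by bond order is meant the Wiberg bond order in the IAO basis, by charge the IAO charge, at B3LYP-D3(BJ)/def2-SVP. The bonds that form and break stand at a bond order of 0.29 for H1-S6 at the transition state, a bond order of 0.61 for H1-C1 and a bond order of 0.24 for C5-O4. The other three bonds in play carry a bond order of 1.28 for C1-C5, a bond order of 1.55 for O4-C8 and a bond order of 1.28 for C8-S6. On the oxygen the calculation sets a charge of -0.31 e on O4 at the reactant end of the path beside a charge of -0.45 e on O4 at the transition state. On the sulfur it sets a charge of -0.20 e on S6 at the reactant end of the path beside a charge of -0.23 e on S6 at the transition state.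

How far has each bond come? H1-S6 has covered 31% of the way to its product bond order, and H1-C1 has covered 37% of the way to its product bond order. C5-O4 has covered 72% of the way to its product bond order. The forecaster had put both partial bonds near the midpoint of their change, but C5-O4 is past it and H1-S6 is short of it. The three forming and breaking bonds have made 46% of their change in bond order on average, and the structure has a synchronicity of 0.73 at the transition state. The path runs in one stage. As for the sequence, along the path H1-C1 lags behind C5-O4, and along the path H1-S6 lags behind C5-O4. The guess that the oxygen would be reluctant to leave before the hydrogen shift does not hold. The blind forecast that the transition state would be central holds: this is a central transition state. For steps of this kind the more reliable ωB97M-V/def2-TZVP puts the barrier about 8 kcal/mol higher than B3LYP-D3(BJ)/def2-TZVP does.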